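What has to be known about `C([N:4]1CCC[C@H]1COC)c1c[nH]c2c(O)nc(N)nc12.[CH3:3][Br:2]>>COC[C@@H]1CCC[N@+:4]1(Cc1c[nH]c2c(O)nc(N)nc12)[CH3:3].[Br-:2]`? The forecaster thought of one backside displacement at a methyl carbon, with the lone pair of N4 attacking C3 and bromide expelled. What would that do to the charges? The forecaster reasoned that two neutral molecules should give an ammonium cation and a bromide ion, with only the electrostatic attraction inside the ion pair to stabilise the transition state. It concluded that the transition state should be relatively late.

What about N4 itself? The forecaster judged it a polarisable amine, which should help. The branched ring carbon and the heteroarylmethyl arm were expected to cost a little, though a small methyl electrophile should ease the approach. The forecaster reasoned that the bicyclic system should stabilise the growing positive charge somewhat. What would make up the barrier? The forecaster assumed an electronic barrier as the base. It argued that bringing two separate molecules together should add a further free-energy cost, mostly from lost translational and rotational entropy.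

And the lengths? The forecaster expected the carbon-bromine bond to be clearly stretched at the saddle point. It expected N4-C3 to be clearly longer than in the product and well formed, given the late character.

What can the calculation settle? The step is a substitution of halide by a tertiary amine. The origin of both geometries and energies is a neural network potential, OrbMol v2. Throughout, counting starts at the separated molecules, in gas-phase free energy (298 K and 1 atm, low modes treated after Grimme), except where stated.

What is the barrier? The computation returns a barrier of 33.6 kcal/mol. The blind forecast of 28.0 kcal/mol for the barrier lies 5.6 kcal/mol under the calculated value. One starting conformer underlies the barrier.

How far have the two bonds changed at the saddle point? GFN2-xTB gave charges and Wiberg bond orders. The calculation yields C3-Br2 with a bond order of 0.58 at the transition state and N4-C3 with a bond order of 0.36. By these bond orders, the transition state lies earlier than the forecaster's guess of a relatively late one.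

What lengths go with these bond orders? For the bond that breaks, the computed structures have C3-Br2 of length 1.94 Å at the path's start and C3-Br2 measuring 2.44 Å at the saddle point. The guess of 2.50 Å for C3-Br2 is 0.06 Å longer than the calculated value.

And the bond that forms? The optimised structures have N4-C3 at 1.50 Å at the path's product end and N4-C3 measuring 1.99 Å at the saddle point. The forecast of 2.10 Å for N4-C3 is 0.11 Å longer than the calculated value. The potential imitates ωB97M-V with def2-TZVPD.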